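The structures as drawn, `C[C:7]#[N+:8][S-:4].c1coc([C:9]2=[CH:3]CCC2)n1>>C[C:7]1=[N:8][S:4][C@@H:3]2CCC[C@:9]12c1ncco1`, place a methyl group on C7 and an oxazole ring on C9. In the nitrile sulfide, the atoms C7, N8 and S4 form a chain of three. C7 carries the methyl group and a triple bond to the middle atom N8, which bears a formal positive charge, while S4 stands at the chain end with a formal negative charge. The other reactant is a cyclopentene whose double bond C9-C3 joins two unlike carbons. C3 holds one hydrogen, and C9 holds the oxazole ring, attached through the carbon that lies between the oxygen and the nitrogen of that ring. Each of the two alkene carbons is also bonded to a methylene of the carbocycle.

Which ends of the two reactants meet? The product shows S4 bonded to C3 and C7 bonded to C9, so the two ends of the chain span the former double bond. Two bonds form in the same step, C7-C9 and S4-C3. In the product, C9 has four carbon neighbours: C7, C3, a ring methylene and the oxazole carbon. C3 holds S4, C9, a ring methylene and its hydrogen. Both C3 and C9 are stereocentres, and the drawing gives one configuration at each. Neither N8 nor S4 bears a formal charge in the product. The product is bicyclic: two five-membered rings share a carbon-carbon bond, one of them the original carbocycle and the other holding carbon, nitrogen and sulfur. The oxazole ring is drawn alike on both sides of the arrow.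

No structure was relaxed in a solvent: each number there rests on single points at the gas-phase geometries and is set against the gas phase; energies are electronic, at B3LYP-D3(BJ)/def2-SVP, the barrier counted from the complex of the two partners; 0.5 kcal/mol or less counts as about the same. The calculation finds a barrier of 13.2 kcal/mol in the gas phase. In acetonitrile the conductor-like model raises the barrier by 1.6 kcal/mol and SMD raises it by 2.0 kcal/mol. In toluene the conductor-like model raises the barrier by 0.8 kcal/mol and SMD raises it by 1.6 kcal/mol. Acetonitrile leaves the barrier 0.8 kcal/mol above where toluene leaves it, both in the conductor-like model. The charges are IAO charges. The labelled atoms are C7, N8 and S4 of the nitrile sulfide and the alkene carbons C3 and C9 of the cyclopentene; at them C7-C9 and S4-C3 form, C7-N8 drops to a double bond and C9-C3 drops to a single bond. Signs aside, the labelled atoms bear about as much charge at the transition state as at the reactant end of the path. Of every 100 steps computed alike whose labelled atoms bear about as much charge, signs aside, at the transition state, acetonitrile in the conductor-like model lowers the barrier in 47, leaves it about the same in 35 and raises it in 18: this step is one of the 18 with the higher barrier; in SMD acetonitrile raises this step's barrier.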